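I start with what is drawn: `Fc1c(F)c(F)c([N:6]=[N+:5]=[N-:2])c(F)c1F.C=CC(=O)[CH:3]=[CH2:9]>>C=CC(=O)[C@@H:3]1[N:2]=[N:5][N:6](c2c(F)c(F)c(F)c(F)c2F)[CH2:9]1`. The pentafluorophenyl group sits directly on N6. N6-C9 forms, and N6 takes a new bond here. N2, at the other end of the azide, carries no group, and N2-C3 forms. C3 carries the carbonyl group. C9 is a methylene end, and C9-C3 drops to a single bond, as does N5-N6. The product ring has five atoms. The ketone `C=CC(=O)C=C` stays the same in both reactions. The other reaction swaps in `CCN=[N+]=[N-]`. That is the one change: ethyl for pentafluorophenyl, on an atom that takes a new bond.

From these structures one would expect the barrier to depend on how much electron density N6 could offer to C9. The forecaster reasoned that an ethyl group would leave the lone pair of N6 localized. It expected the five fluorines and the ring to pull density from N6. That would make N6 a poorer partner for C9. The forecaster thought conjugation between N6 and the ring would be partly given up as the azide bent. The forecaster concluded that the ethyl azide would reach the transition state more easily, by a moderate margin.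

Unless something else is named, barriers are counted from the separated molecules and given in electronic energy, in the gas phase, at ωB97M-V/def2-TZVP//B3LYP-D3(BJ)/def2-SVP. The blind forecast that the ethyl member would have the lower barrier holds: the barrier in electronic energy above the separated molecules at ωB97M-V/def2-TZVP//B3LYP-D3(BJ)/def2-SVP in the gas phase for the ethyl member, 11.9 kcal/mol, is lower than that for the pentafluorophenyl member, 13.4 kcal/mol. Between the two members, the barrier in electronic energy above the separated molecules at ωB97M-V/def2-TZVP//B3LYP-D3(BJ)/def2-SVP in the gas phase of the pentafluorophenyl member lies 1.5 kcal/mol above that of the ethyl member. As for the size of that gap, the blind forecast of 2.5 kcal/mol for the gap by which the ethyl member would lie below the other, both barriers taken in electronic energy above the separated molecules at ωB97M-V/def2-TZVP//B3LYP-D3(BJ)/def2-SVP in the gas phase, came out 1.0 kcal/mol too large, which counts as a hit.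

I fix those numbers and move on to the transition states. Charges are IAO charges and bond orders are Wiberg bond orders in the IAO basis, at B3LYP-D3(BJ)/def2-SVP. The changed group stands on N6. I take N6-C9 now. N6-C9 at the transition state of the ethyl member, 1.99 Å, is shorter than that bond at the transition state of the pentafluorophenyl member, 2.06 Å. Then I go to the other end of the azide, N2-C3. N2-C3 at the transition state of the ethyl member, 2.32 Å, is longer than that bond at the transition state of the pentafluorophenyl member, 2.23 Å.

Next I set the two new bonds side by side inside each member. N6-C9 at the transition state of the ethyl member, 1.99 Å, is shorter than N2-C3, 2.32 Å. N2-C3 at the transition state of the pentafluorophenyl member, 2.23 Å, is longer than N6-C9, 2.06 Å.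

Where on the path do these structures stand? The transition state is early in both members. I look at the atoms of the new N6-C9 bond. The two members are about the same in the charge on N6 and the charge on C9, all at the transition state.

Where does each step end? The reaction energy in electronic energy between the separate, relaxed molecules of the two sides at ωB97M-V/def2-TZVP//B3LYP-D3(BJ)/def2-SVP in the gas phase for the ethyl member, -30.7 kcal/mol, and that for the pentafluorophenyl member, -29.8 kcal/mol, are about the same.

I have one more pair of barriers to set down. The barrier in electronic energy above the separated molecules at B3LYP-D3(BJ)/def2-SVP in the gas phase for the pentafluorophenyl member, 7.8 kcal/mol, is higher than that for the ethyl member, 6.0 kcal/mol.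

Does the N2-C3 distance at the transition state go along with the barrier in this pair?

In this pair the lower barrier in electronic energy above the separated molecules at ωB97M-V/def2-TZVP//B3LYP-D3(BJ)/def2-SVP in the gas phase goes with the longer N2-C3 distance at the transition state.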